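`C[C:8]1=[C:4](C)[C@H:7](Oc2ccccc2)[C:6]1=O`

The bonds to reckon with are C6-C7, C6-C8, C4-C7 and C8-C4, in the reaction `C[C:8]1=[C:4](C)[C@H:7](Oc2ccccc2)[C:6]1=O>>C[C:8](/[C:4](C)=[CH:7]\Oc1ccccc1)=[C:6]=O`. As drawn, from left to right, this step is an electrocyclic ring opening of a cyclobutenone to a vinylketene. The reactant is a ring of four carbon atoms, and the path around it runs from C8 to C4, on to C7, on to C6 and back to C8. C8 and C4 share the double bond of the ring, and each of them bears one methyl group, so all four positions on that double bond carry carbon. C6 is the carbonyl carbon: its oxygen stands outside the ring, and its two ring neighbours are C8 and C7. C7 is the one saturated atom of the ring. It bears a hydrogen and the phenoxy group, attached through the ether oxygen, and it is a stereocentre as drawn. The two methyl groups and the phenoxy group keep all their bonds. Four bonds change, and no pair of atoms that was apart in the reactant becomes bonded. C6-C7 breaks, which opens the ring between the carbonyl carbon and the saturated carbon. C6-C8 rises to a double bond. C4-C7 rises to a double bond. C8-C4 drops to a single bond. The product is an open chain with a ketene unit at one end: C6 now bears two double bonds, one to its oxygen and one to C8. C7 now bears a hydrogen, the phenoxy group and a double bond to C4, and its stereocentre is gone. Across that new double bond, the phenoxy oxygen stands cis to C8 and trans to the methyl group on C4. Both barriers count from the reactant at its lowest located minimum, at B3LYP-D3(BJ)/def2-SVP, with geometries and harmonic frequencies of that level, as an ideal gas at 298.15 K and 1 atm; in this class one molecule passes through the saddle point. From electronic to Gibbs free energy a barrier adds three changes: zero-point energy, thermal enthalpy, and entropy times minus the temperature. This reaction's barrier: 35.2 kcal/mol in electronic energy, 33.2 kcal/mol in free energy; the correction is -2.0 kcal/mol. By itself the entropy term is -0.1 kcal/mol: on one molecule's way to the saddle point, translation and nearly all rotation stay as they were. Four in five of 606 counted reactions of the class show a correction from -2.4 kcal/mol to -1.3 kcal/mol, median -1.8 kcal/mol; here it lies inside that range. Taking 1.8 kcal/mol off the electronic barrier of each of these reactions gave the one in free energy to within 0.6 kcal/mol in at least four cases in five: the margin to keep. 35.2 kcal/mol less 1.8 kcal/mol leaves 33.4 kcal/mol; computed: 33.2 kcal/mol; the gap, 0.2 kcal/mol, lies inside the margin.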